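`CN(C)C(=O)c1cc[c:8]([N+:1]#[C-:5])cc1`

How far along its path does the saddle point of this step lie, and how does that place stand among the steps of its class?

Read from the structures as drawn, the reacting atoms are a ring carbon, C8, and the two atoms of the isocyano group that it bears, N1 and C5: `CN(C)C(=O)c1cc[c:8]([N+:1]#[C-:5])cc1>>CN(C)C(=O)c1cc[c:8]([C:5]#[N:1])cc1`. The step drawn here, read from left to right, is a rearrangement of an isocyanide to a nitrile.

In the reactant, C8 carries N1 and N1 carries C5, which is the end of the chain and bears no other atom. N1 stands with a formal positive charge and C5 with a formal negative charge, and the two are joined by a triple bond. C8 is one carbon of a benzene ring. Its two ring neighbours are unlabelled carbons, each bearing a hydrogen, so no substituent stands next to the reacting carbon. Straight across the ring from C8, in the para position, sits a dimethylamide group: the ring carbon there bears a carbonyl carbon, which holds the oxygen and a nitrogen with two methyl groups. That group is attached to none of the reacting atoms.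

In the product, C8 carries C5 and C5 carries N1, which is now the end of the chain. The two atoms form a cyano group on C8. They are still joined by a triple bond, and the formal charges are gone, so the product is drawn neutral at every atom.

Two bonds change in this step. C8-C5 forms. C8-N1 breaks. Both of these bonds belong to C8, and C5 and N1 are the two atoms of the same group, so the ring carbon exchanges its link to one atom of that group for a link to the other. The ring, its hydrogens, the amide group and the methyl groups are drawn alike on both sides. There is one reactant and one product, with the same atoms in each, so the whole change takes place within one molecule.

How far have C8-C5 and C8-N1 come at the saddle point?

Counted from the minimum at the reactant end of the path, the energies are electronic, at B3LYP-D3(BJ)/def2-SVP in the gas phase; how far a bond has come is measured by the share made of its change in Wiberg bond order from end to end of the path. The barrier comes to 42.2 kcal/mol, the reaction energy to -19.1 kcal/mol. The saddle point in numbers: C8-C5 1.64 Å (bond order 0.69) and C8-N1 1.78 Å (bond order 0.45). At the saddle point the two forming and breaking bonds have come 61% of their way on the mean; its class, 195 steps computed alike, has a median of 61%, with eight of ten from 53% to 62%: this step lies at that median. Its class beside two others computed alike, in the order of their median reaction energies; each gives that median and the median of how far the bonds have come at the saddle points: 123 steps of the kind a 1,3-dipolar cycloaddition of an azomethine ylide to an alkyne: -67.2 kcal/mol, 21%; this step's own class, 195 steps: -19.3 kcal/mol, 61%; 210 steps of the kind a Diels-Alder reaction of an azine with an alkene: -7.0 kcal/mol, 42%. Eight of ten or more of the steps of this step's class keep within 8 points of its median; allow for as much on a next step of the class. At the more reliable ωB97M-V/def2-TZVP the median reaction energy for the Diels-Alder reaction of an azine with an alkene would be about -13 kcal/mol in place of -7.0 kcal/mol.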